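The forecaster's first thought on seeing `C=C=C(C)[C@](C)(N)C(C)=O` next to `C=C(C(C)=O)/C(C)=C(/C)N` was that the acetyl group should hop from one carbon to another in a single event. The forecaster pictured the reacting atoms closing up into a small cyclic arrangement at the transition state.

What I can read off the drawings myself, using `C=[C:7]=[C:1](C)[C@:9](C)(N)[C:3](C)=O>>C=[C:7]([C:3](C)=O)/[C:1](C)=[C:9](/C)N`. In the reactant the carbonyl carbon C3 sits on C9, which also carries a methyl group and the amino group. C9 is bonded to C1, and C1 is one end of the allene, with C7 as the allene's middle carbon. In the product C3 sits on C7. So C3-C9 breaks and C3-C7 forms. C7-C1 drops to a single bond, and C1-C9 rises to a double bond. The four atoms C3, C9, C1 and C7 make up the ring of the transition state.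

Now the forecaster's reasoning, kept short. The forecaster reasoned that the nitrogen lone pair could support C9 as the bond to the acetyl carbon loosens, so bond breaking should be somewhat further on than bond making. On the lengths, it reasoned that the breaking bond should be stretched and that the forming bond should be the longer of the two. The forecaster thought the product should be more stable than the reactant, since the allene would be traded for a conjugated dienamine bearing the ketone. The forecaster argued that this should pull the transition state toward the reactant side, but it judged both partial bonds to be about equally developed, so its guess was a central transition state. For the barrier, the forecaster assumed that a four-centre acyl migration would be intrinsically costly. It expected the height of an unassisted thermal sigmatropic shift.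

Geometry of the saddle point next. The calculation gives C3-C9 at 2.08 Å and C3-C7 at 2.06 Å at the transition state. Side by side: C3-C9 at the transition state, 2.08 Å, and C3-C7, 2.06 Å, are about the same.

A note on definitions for later: the bond orders are of Wiberg's kind, in the IAO basis and the charges are IAO charges, at B3LYP-D3(BJ)/def2-SVP on the data set's geometries. For the two bonds to the acetyl carbon the calculation gives a C3-C9 bond order of 0.35 at the transition state and a C3-C7 bond order of 0.38. The carbon frame of the ring shows a C7-C1 bond order of 1.23 and a C1-C9 bond order of 1.18. On how far each has come: C3-C9 stands at 62% of its change in bond order, and C3-C7 stands at 37% of its change in bond order. C3-C9 is further along than C3-C7 at the transition state. Averaged, the two forming and breaking bonds have made 49% of their change in bond order on average at the transition state. The charges come out as a charge of 0.34 e on C3, a charge of -0.11 e on C7 and a charge of 0.08 e on C9.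

Energies. The convention for these notes: energies are given in electronic energy at B3LYP-D3/TZVP in the gas phase, unless something else is named, and a barrier is counted from the reactant as the data set optimised it on its own. The energies are the RGD1 data set's own, at B3LYP-D3/TZVP; the set assigned the saddle point to this reaction with a trained classifier and reports no path followed from it at a DFT level; bond orders and charges are ours, at B3LYP-D3(BJ)/def2-SVP on the data set's geometries. The data set lists this step in the opposite direction: the side told here as the reactant is the one that it lists as the product, and the barrier told here is counted from the data set's own energies of the saddle point and of that side.

For the acetyl shift the calculation gives a 55.0 kcal/mol barrier in electronic energy at B3LYP-D3/TZVP in the gas phase (above the reactant as the data set optimised it on its own). Between the two sides it gives a -16.0 kcal/mol reaction energy in electronic energy at B3LYP-D3/TZVP in the gas phase (between the molecules of the two sides, each as the data set optimised it on its own). For the way back the calculation gives a reverse barrier in electronic energy at B3LYP-D3/TZVP in the gas phase (above the product as the data set optimised it on its own) that comes to 71.0 kcal/mol.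

Verdicts, item by item. On the breaking bond: the blind forecast of 2.12 Å for C3-C9 at the transition state was 0.04 Å too long, which counts as a hit. On the forming bond: the forecast of 2.25 Å for C3-C7 was 0.19 Å too long. On the position of the transition state: the blind forecast that the transition state would be central holds: this is a central transition state. On the barrier: the blind forecast of 33.0 kcal/mol for the barrier in electronic energy at B3LYP-D3/TZVP in the gas phase (above the reactant as the data set optimised it on its own) was 22.0 kcal/mol too low.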